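Begin with what the drawing shows. In `[H]/N=[CH:8]/[N:5]=C`, N5 carries a methylene end through a double bond and is joined by a single bond to C8, which bears one hydrogen and a doubly bonded nitrogen with its own hydrogen. In `N#[C:4][NH:6]N`, C4 is the carbon of a cyano group and is bonded to N6, which carries one hydrogen and an amino group. The products are `C=[N:5][C:4]#N` and `[H]/N=[CH:8]/[NH:6]N`: the cyano group now stands on N5, and C8 now stands on N6. Four bonds have to change: N6-C8 forms, C4-N5 forms, C8-N5 breaks and N6-C4 breaks. All four belong to the same step.

At the saddle point of this step the reacting atoms form a ring of four atoms. That saddle point and the minima on both sides were optimised at B3LYP-D3(BJ)/def2-SVP, and every other level here is a single point on those geometries.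

What has to be known before anyone quotes a barrier for this exchange? How far does the figure differ from level to level, and how high is it at each of them? What separates the two sides of the reaction?

What follows is electronic energy at B3LYP-D3(BJ)/def2-SVP in the gas phase wherever nothing else is named, with each barrier counted from the separated molecules.

A sceptic asks for the differences ahead of the figures themselves. Take the levels one at a time: going from B3LYP-D3(BJ)/def2-SVP to M06-2X/def2-TZVP//B3LYP-D3(BJ)/def2-SVP, in electronic energy in the gas phase, raises the barrier, counted from the separated molecules, by 3.5 kcal/mol. Next in line, going from B3LYP-D3(BJ)/def2-SVP to ωB97M-V/def2-TZVP//B3LYP-D3(BJ)/def2-SVP, in electronic energy in the gas phase, raises the barrier, counted from the separated molecules, by 3.7 kcal/mol.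

A shift leaves the height itself open. How high does the saddle point stand at each level? The barrier in electronic energy above the separated molecules in the gas phase, always with the saddle point and the minima on both sides as optimised at B3LYP-D3(BJ)/def2-SVP, comes to 52.6 kcal/mol at B3LYP-D3(BJ)/def2-SVP, 56.1 kcal/mol at M06-2X/def2-TZVP and 56.3 kcal/mol at ωB97M-V/def2-TZVP.

That leaves the two ends of the step, with the separate molecules on each side. The calculation arrives at a reaction energy in electronic energy between the separate, relaxed molecules of the two sides at B3LYP-D3(BJ)/def2-SVP in the gas phase that comes to -8.6 kcal/mol. The first single point yields a reaction energy in electronic energy between the separate, relaxed molecules of the two sides at M06-2X/def2-TZVP//B3LYP-D3(BJ)/def2-SVP in the gas phase that comes to -8.0 kcal/mol. The second yields a reaction energy in electronic energy between the separate, relaxed molecules of the two sides at ωB97M-V/def2-TZVP//B3LYP-D3(BJ)/def2-SVP in the gas phase that comes to -7.3 kcal/mol.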